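Question: for the addition of the azide `COC[N:1]=[N+:5]=[N-:7]` to the alkene `[CH2:9]=[CH:3]COC`, how does the computed barrier depend on the level at which the energy is evaluated?

Two bonds have to be made. N1-C3 forms between the substituted nitrogen of the azide and the inner carbon of the alkene, the carbon that carries the methoxymethyl group. N7-C9 forms between the terminal nitrogen and the methylene end. No bond of the drawn structures breaks outright. C3-C9 drops to a single bond, and N1-N5 drops to a single bond as well. The labelled equation is `COC[N:1]=[N+:5]=[N-:7].COC[CH:3]=[CH2:9]>>COC[N:1]1[N:5]=[N:7][CH2:9][C@H:3]1COC`. The product `COC[C@@H:3]1[CH2:9][N:7]=[N:5][N:1]1COC` contains a ring made of three nitrogens and two carbons, with a double bond left between N5 and N7. At the saddle point the reacting atoms N1, N5, N7, C9 and C3 form a ring of five atoms.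

The saddle point and the minima on both sides were optimised once, at B3LYP-D3(BJ)/def2-SVP, and every other level is a single point on those structures. What is open is this: how high is the barrier, what does the dispersion term contribute to it, and what does each change of level do to it?

An energy needs its convention before anything else: the level is B3LYP-D3(BJ)/def2-SVP in the gas phase and the energies are given in electronic energy, unless something else is named; a barrier is counted from the separated molecules.

The dispersion term comes at the start of the answer: at B3LYP-D3(BJ)/def2-SVP, in electronic energy, the D3(BJ) dispersion term lowers the barrier, counted from the separated molecules, by 7.7 kcal/mol.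

Next, the same method with the other basis set: in electronic energy in the gas phase, the change from B3LYP-D3(BJ)/def2-SVP to B3LYP-D3(BJ)/def2-TZVP//B3LYP-D3(BJ)/def2-SVP raises the barrier, counted from the separated molecules, by 4.3 kcal/mol.

For the third level, in electronic energy in the gas phase, the change from B3LYP-D3(BJ)/def2-SVP to M06-2X/def2-TZVP//B3LYP-D3(BJ)/def2-SVP raises the barrier, counted from the separated molecules, by 9.3 kcal/mol.

For the fourth, in electronic energy in the gas phase, the change from B3LYP-D3(BJ)/def2-SVP to ωB97X-D/def2-SVP//B3LYP-D3(BJ)/def2-SVP raises the barrier, counted from the separated molecules, by 4.1 kcal/mol.

Now the barriers themselves, beginning with the geometry's own level, where the calculation gives a barrier in electronic energy above the separated molecules at B3LYP-D3(BJ)/def2-SVP in the gas phase that comes to 13.0 kcal/mol. With the dispersion term left out, the saddle point has a barrier in electronic energy above the separated molecules at B3LYP/def2-SVP//B3LYP-D3(BJ)/def2-SVP in the gas phase that comes to 20.6 kcal/mol. The single point that changes the basis set alone yields a barrier in electronic energy above the separated molecules at B3LYP-D3(BJ)/def2-TZVP//B3LYP-D3(BJ)/def2-SVP in the gas phase that comes to 17.3 kcal/mol. Then comes a barrier in electronic energy above the separated molecules at M06-2X/def2-TZVP//B3LYP-D3(BJ)/def2-SVP in the gas phase that comes to 22.3 kcal/mol. The remaining single point returns a barrier in electronic energy above the separated molecules at ωB97X-D/def2-SVP//B3LYP-D3(BJ)/def2-SVP in the gas phase that comes to 17.1 kcal/mol.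

How does the energy of the ring product stand relative to the two separate reactants at the same levels? The optimisation level finds a reaction energy of -32.8 kcal/mol in electronic energy between the separate, relaxed molecules of the two sides at B3LYP-D3(BJ)/def2-SVP in the gas phase. Leaving the dispersion term out leads to a reaction energy of -24.8 kcal/mol in electronic energy between the separate, relaxed molecules of the two sides at B3LYP/def2-SVP//B3LYP-D3(BJ)/def2-SVP in the gas phase. The next level has a reaction energy of -24.7 kcal/mol in electronic energy between the separate, relaxed molecules of the two sides at B3LYP-D3(BJ)/def2-TZVP//B3LYP-D3(BJ)/def2-SVP in the gas phase. After it stands a reaction energy of -31.2 kcal/mol in electronic energy between the separate, relaxed molecules of the two sides at M06-2X/def2-TZVP//B3LYP-D3(BJ)/def2-SVP in the gas phase. The list closes with a reaction energy of -39.7 kcal/mol in electronic energy between the separate, relaxed molecules of the two sides at ωB97X-D/def2-SVP//B3LYP-D3(BJ)/def2-SVP in the gas phase.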